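`COc1cccc([C:2](=[O:3])[SiH3:1])c1`

The bond to be made, Si1-O3, and the bond to be broken, Si1-C2, are read off the labelled reaction `COc1cccc([C:2](=[O:3])[SiH3:1])c1>>COc1cccc([C:2][O:3][SiH3:1])c1`. As drawn, from left to right, this step is a 1,2-shift of silicon from carbon to oxygen in an acylsilane. The left side is the reactant `COc1cccc([C:2](=[O:3])[SiH3:1])c1`, a benzene ring that bears a methoxy group and, meta to it, an acyl group whose carbon, C2, is the carbonyl carbon. Three partners surround C2 in this molecule: a ring carbon, O3 through a double bond, and Si1. Si1 is a silyl silicon with three hydrogens, and its fourth bond is the one to C2. O3 is a terminal oxygen, bonded to C2 alone. The right side is the product `COc1cccc([C:2][O:3][SiH3:1])c1`, an isomer of the reactant, drawn as a neutral siloxycarbene. C2-O3 drops to a single bond. O3 bridges C2 and Si1 through two single bonds. The neighbours of Si1 on this side are O3 and the three hydrogens. C2 is divalent in this structure, bonded to the ring carbon and to O3. Both levels are run on one set of geometries, from B3LYP-D3(BJ)/def2-SVP; the energies are electronic, in the gas phase; by reaction energy is meant the difference between the reactant and the product, each at its lowest located minimum. For this step the calculation gives a reaction energy of 34.4 kcal/mol at B3LYP-D3(BJ)/def2-SVP and of 30.4 kcal/mol at B3LYP-D3(BJ)/def2-TZVP: a shift of -4.0 kcal/mol. Among the 105 steps counted for this class, the median shift is -3.7 kcal/mol and eight of ten fall between -4.2 kcal/mol and -3.3 kcal/mol; this step, one of those counted, lies inside that span. For a further step of this class, take 3.7 kcal/mol off the value at B3LYP-D3(BJ)/def2-SVP, and the result estimates that step's reaction energy at B3LYP-D3(BJ)/def2-TZVP, usually to within 0.5 kcal/mol, as far as that span reaches from the median; it is the shift's spread that the margin measures: how near either level comes to the true value is another matter. Worked on this step, 34.4 kcal/mol less 3.7 kcal/mol makes 30.7 kcal/mol, where B3LYP-D3(BJ)/def2-TZVP gives 30.4 kcal/mol; the difference, 0.3 kcal/mol, is inside the margin.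

How often such an estimate holds was counted on some computed cases of the class; for further cases it may hold less often.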